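Look at the board with me and read the reaction as drawn: `COC(=O)C[C:8]#[N+:7][S-:1].c1coc([C:9]#[CH:6])n1>>COC(=O)C[c:8]1[n:7][s:1][c:9](-c2ncco2)[cH:6]1`. What sits on the reacting atoms? On the left you have a chain of three atoms, C8, N7 and S1. C8 is triple-bonded to N7, N7 carries a formal plus charge, and S1 at the end of the chain carries a formal minus charge. S1 has nothing on it apart from N7. C8 bears a methylene group, and that methylene leads on to the methyl ester, so the ester group stands one carbon away from C8. The second partner is an alkyne. C9 carries the oxazole ring, joined through the ring carbon that stands between its oxygen and its nitrogen, and C6 is the terminal carbon with its one hydrogen.

What has to happen to get from left to right? Go through the two sides atom by atom. On the right, S1, N7, C8, C6 and C9 make up a five-membered ring, an isothiazole. How many new bonds does that ring take? Two: C8-C6 forms and S1-C9 forms. The sulfur-nitrogen bond stands on both sides, and nothing leaves: every atom of both partners appears in the product, and C6 keeps its hydrogen. Which end of the alkyne goes where? The drawing tells you. S1 is bonded to C9, so the oxazole ring sits on the carbon next to sulfur. C8 is bonded to C6, so the carbon with the methylene and ester chain sits next to the carbon that bears the hydrogen. The two triple bonds of the left side, C8-N7 and C6-C9, stand as ring bonds on the right, and the product is drawn with no formal charge.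

You now have the whole step in front of you: two partners, one product, one saddle point between them. How high is the barrier?

Energies are electronic, at B3LYP-D3(BJ)/def2-SVP; the barrier is counted from the complex of the two partners; each number in a solvent rests on single points at the gas-phase geometries and is set against the gas phase; 0.5 kcal/mol or less counts as about the same. For this step, the calculation finds a barrier of 13.5 kcal/mol in the gas phase. In the conductor-like model acetonitrile raises the barrier by 0.4 kcal/mol and toluene raises it by 0.3 kcal/mol: both count as about the same as in the gas phase. In SMD acetonitrile raises the barrier by 0.7 kcal/mol and toluene raises it by 0.8 kcal/mol. For each solvent the two continuum models, the conductor-like one and SMD, give barriers within 0.5 kcal/mol of each other. The charges are IAO charges. The labelled atoms are sulfur S1, nitrogen N7 and carbon C8 of the chain and carbons C6 and C9 of the alkyne; C8-C6 and S1-C9 form, and C8-N7 and C6-C9 go down in bond order. At the transition state the labelled atoms bear about as much charge, signs aside, as at the reactant end of the path. Of every 100 steps computed alike whose labelled atoms bear about as much charge, signs aside, at the transition state, acetonitrile in the conductor-like model lowers the barrier in 51, leaves it about the same in 33 and raises it in 16: this step is one of the 33 with about the same barrier; in SMD acetonitrile raises this step's barrier.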